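What sits on the reacting atoms? In `C[c:6]1oc(=O)[cH:7][cH:9][cH:1]1`, C6 carries a methyl group and the ring oxygen, and C7 stands next to the ring carbonyl carbon. In `CO[C:2]#[C:8]C`, C2 carries the methoxy group and C8 a methyl group. The step as drawn is `C[c:6]1oc(=O)[cH:7][cH:9][cH:1]1.CO[C:2]#[C:8]C>>CO[C:2]1=[C:8](C)[C@:6]2(C)OC(=O)[C@H:7]1[CH:9]=[CH:1]2`. As drawn, from left to right, this step is a Diels-Alder reaction of a 2-pyrone with an alkyne. Two bonds form, C7-C2 and C6-C8, and C9-C1 rises to a double bond, while C2-C8 drops from a triple to a double bond and C6-C1 and C7-C9 drop to single bonds.

What could the structures alone promise? The forecaster reasoned that the ring carbonyl makes C6 the electrophilic end of the diene. It reasoned that the methoxy group on C2 makes C8 the nucleophilic carbon. It thought that this match of polarity would outweigh the cost of two methyl groups meeting in the C6-C8 bond. It expected a further cost from the lost cyclic conjugation of the pyrone. The forecaster reasoned that two new sigma bonds gained for two pi bonds would make the step strongly favourable. It expected the lost delocalisation and the bridged product to pay back part of that gain.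

What has to be fixed before a number means anything? Barriers are counted from the separated molecules; unless something else is named they are given in electronic energy, in the gas phase, at ωB97M-V/def2-TZVP//B3LYP-D3(BJ)/def2-SVP. How high, then, is the climb? The calculation arrives at a barrier of 25.7 kcal/mol in electronic energy above the separated molecules at ωB97M-V/def2-TZVP//B3LYP-D3(BJ)/def2-SVP in the gas phase. On that climb, the blind forecast of 23.0 kcal/mol for the barrier in electronic energy above the separated molecules at ωB97M-V/def2-TZVP//B3LYP-D3(BJ)/def2-SVP in the gas phase came out 2.7 kcal/mol too low.

Does the number stay put when the geometries stay and the method changes? With the saddle point and the minima on both sides kept as optimised at B3LYP-D3(BJ)/def2-SVP, the barrier in electronic energy above the separated molecules in the gas phase comes to 21.1 kcal/mol at B3LYP-D3(BJ)/def2-SVP, 24.4 kcal/mol at M06-2X/6-311+G(d,p), 19.6 kcal/mol at PBE0-D3(BJ)/def2-SVP and 25.7 kcal/mol at ωB97M-V/def2-TZVP. A sceptic next asks how each method stands against the one that supplied the geometries. Set against B3LYP-D3(BJ)/def2-SVP, M06-2X/6-311+G(d,p)//B3LYP-D3(BJ)/def2-SVP raises the barrier, counted from the separated molecules, by 3.3 kcal/mol, both in electronic energy in the gas phase. Set against B3LYP-D3(BJ)/def2-SVP, PBE0-D3(BJ)/def2-SVP//B3LYP-D3(BJ)/def2-SVP lowers the barrier, counted from the separated molecules, by 1.5 kcal/mol, both in electronic energy in the gas phase.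

Where does the step lead? The path shows a reaction energy in electronic energy between the minima at the two ends of the path at ωB97M-V/def2-TZVP//B3LYP-D3(BJ)/def2-SVP in the gas phase that comes to -37.5 kcal/mol. It also shows a reaction energy in electronic energy between the minima at the two ends of the path at B3LYP-D3(BJ)/def2-SVP in the gas phase that comes to -31.4 kcal/mol. The step carries a reaction energy in electronic energy between the separate, relaxed molecules of the two sides at ωB97M-V/def2-TZVP//B3LYP-D3(BJ)/def2-SVP in the gas phase that comes to -43.3 kcal/mol. The blind forecast of -29.0 kcal/mol for the reaction energy in electronic energy between the separate, relaxed molecules of the two sides at ωB97M-V/def2-TZVP//B3LYP-D3(BJ)/def2-SVP in the gas phase came out 14.3 kcal/mol too high.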